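On `C[N-:8][N+:3]#[C:9]C(F)(F)F` a methyl group sits on N8, the atom drawn with the negative formal charge, and a trifluoromethyl group sits on C9. Between them stands N3, which carries the positive formal charge and is joined to N8 by a single bond and to C9 by a triple bond. That gives an open chain of three reacting atoms, with C9 at one end and N8 at the other. The partner, `Fc1cc(F)cc([C:5]#[N:6])c1`, is a benzene ring bearing a cyano group, with a fluorine on each of the two ring positions meta to that group. C5 is the cyano carbon, and the benzene ring is its one substituent. N6 is the cyano nitrogen and carries no substituent at all. When the two molecules meet, C9-N6 forms between the carbon end of the chain and the cyano nitrogen, and in the same step N8-C5 forms between the nitrogen end of the chain and the cyano carbon. No drawn bond breaks. What is new in the product, `C[n:8]1[n:3][c:9](C(F)(F)F)[n:6][c:5]1-c1cc(F)cc(F)c1`, is a ring of five atoms, three of them nitrogen and two of them carbon, and the formal charges on N3 and N8 are gone.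

The numbers of 55 reactions of our own computing, each, as drawn, a 1,3-dipolar cycloaddition of a nitrile imine to a nitrile, stand together on a card (a summary in numbers, counted over reactions of one class) of this reaction's class; without exception they pair a nitrile imine with a nitrile whose cyano group stands on a saturated carbon or an aromatic ring, a cyanoformate ester, a carbamoyl cyanide, a sulfonyl cyanide, or an N,N-disubstituted cyanamide. Electronic energies throughout, at ωB97M-V/def2-TZVP//B3LYP-D3(BJ)/def2-SVP in the gas phase; barriers are measured from the separated molecules. On the card the middle eight tenths of the barriers run from 2.1 kcal/mol to 8.5 kcal/mol, around a median of 5.7 kcal/mol. As an estimate for a member left out, the median of the others has a mean absolute error of 2.3 kcal/mol; for 47% of the members it lies within two kcal/mol. Estimated from the other members alone, this reaction's barrier is 5.6 kcal/mol. Computed for this reaction itself, the barrier is 8.6 kcal/mol. This barrier lies at the upper edge of the span in which eight of ten of the card's barriers lie, within 0.1 kcal/mol of that end. The estimate came out 3.0 kcal/mol too low, a miss larger than the card's mean error of 2.3 kcal/mol. At the saddle point, for C9-N6 eight of ten of the card's reactions have 1.96 Å to 2.38 Å, the card estimates 2.11 Å, and the calculation gives 2.05 Å; for N8-C5 eight of ten of the card's reactions have 2.14 Å to 2.70 Å, the card estimates 2.34 Å, and the calculation gives 2.46 Å. N8-C5 is the longer of the two forming bonds in the card's estimate and in the calculation alike.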